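Which bonds have to be made and broken in `C[C:2](=O)[N:6](C)/[CH:9]=[N:3]/Cc1ccccc1>>C[C:2](=O)[N:3](Cc1ccccc1)/[CH:9]=[N:6]/C`?

The bond to be made is C2-N3 and the bond to be broken is C2-N6. The step drawn here, read from left to right, is a 1,3-shift of an acyl group between the two nitrogens of an amidine.

Take the reactant from its left end. It is an amidine with an acetyl group on one nitrogen, and it is neutral, with no formal charge on any atom as drawn. C2 is the carbonyl carbon of that acetyl group: it carries a methyl group and a doubly bonded oxygen, and its third neighbour is N6. N6 has three single bonds, to C2, to a methyl group and to C9. C9 is the central carbon of the amidine; it carries one hydrogen, a single bond to N6 and a double bond to N3. N3 has two neighbours, C9 and the methylene carbon of a benzyl group, and that methylene is joined to a phenyl ring.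

The reacting atoms therefore form a chain of four: C2 is bonded to N6, N6 to C9, and C9 to N3. C2 stands at one end of this chain and N3 at the other.

Four bonds change. At the acetyl carbon, C2-N3 forms and C2-N6 breaks. C2 keeps its methyl group, and the carbon-oxygen double bond stands as drawn on both sides. Within the amidine, N6-C9 rises to a double bond and C9-N3 drops to a single bond. C9 keeps its hydrogen. The benzyl group stays on N3 and the methyl group stays on N6.

The product is an isomer of the reactant. N3 now bears the acetyl group, the benzyl group and C9, all through single bonds, and N6 now bears its methyl group and a double bond to C9.

Counted from the reactant at its lowest located minimum; in this class one molecule passes through the saddle point; all at B3LYP-D3(BJ)/def2-SVP, geometries and harmonic frequencies too, as an ideal gas at 298.15 K and 1 atm. Added here are the changes in zero-point energy and thermal enthalpy and the entropy term, which is minus the temperature times the change in entropy. The barrier goes from 40.0 kcal/mol in electronic energy to 38.8 kcal/mol in free energy: by -1.2 kcal/mol. Four in five of 59 counted reactions of the class show a correction from -2.1 kcal/mol to -0.5 kcal/mol, median -1.3 kcal/mol; here it lies inside that range. A margin of 0.8 kcal/mol around the electronic barrier less 1.3 kcal/mol took in at least four in five of these reactions: keep it for a further reaction. Here: 38.7 kcal/mol with the median correction, 38.8 kcal/mol by the calculation: 0.1 kcal/mol apart, inside the margin.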